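What does this fluorinated ring do, bond by bond, when it loses sulfur dioxide?

Start with the drawing, `O=[S:6]1(=O)[CH2:1][CH:3]=[CH:8][C:4](F)=[CH:5][CH2:10]1>>O=[S:6]=O.F/[C:4](=[CH:8]/[CH:3]=[CH2:1])[CH:5]=[CH2:10]`: S6 carries two oxygens and stands between two methylene carbons, C1 and C10. As drawn, from left to right, this step is a cheletropic loss of sulfur dioxide from a 2,7-dihydrothiepine 1,1-dioxide to a hexa-1,3,5-triene whose middle double bond is cis along the chain. The seven-membered ring runs from S6 through C1, C3, C8, C4, C5 and C10 back to S6. Next to C1 stands C3, a ring carbon with one hydrogen, doubly bonded to C8. Next to C10 stands C5, also with one hydrogen, doubly bonded to C4, and C4 bears the fluorine. Two bonds break, C1-S6 and C10-S6, and S6 leaves with both its oxygens as sulfur dioxide. In the carbon chain that remains, C1-C3 rises to a double bond, C8-C4 rises to a double bond, and C5-C10 rises to a double bond. C3-C8 drops to a single bond, and C4-C5 drops to a single bond. C1 and C10 are the two ends of the triene, and C8-C4 is its middle double bond.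

Barriers are told in electronic energy, at B3LYP-D3(BJ)/def2-SVP; a solvent model enters by single points alone, on the geometries optimised in the gas phase; each barrier stands above the reactant at its lowest located minimum. This step's barrier is 19.5 kcal/mol in the gas phase and 20.2 kcal/mol in a conductor-like polarizable continuum model of toluene; the shift with the change of medium is +0.7 kcal/mol. With 137 steps of this class counted, the median shift of the barrier is +0.6 kcal/mol; eight of ten lie between +0.1 kcal/mol and +0.8 kcal/mol; this step belongs to those counted and lies within that span. When a further step of the class is taken up, the class's rule gives that step's barrier in the conductor-like model of toluene as the one in the gas phase plus 0.6 kcal/mol; the margin on that is 0.5 kcal/mol, the farthest that the span runs from its median; the margin tells how well the one medium's barrier can stand in for the other's, nothing on the continuum model's accuracy; the margin of this class is larger than half of its median shift (0.5 kcal/mol against 0.6 kcal/mol): in eight of ten counted steps the barrier shifts the same way, by +0.1 kcal/mol at one end and +0.8 kcal/mol at the other. This step's barrier by the rule is 19.5 kcal/mol plus 0.6 kcal/mol, which is 20.1 kcal/mol; computed in the conductor-like model of toluene, the barrier is 20.2 kcal/mol, and that leaves 0.1 kcal/mol, inside the margin; without the 0.6 kcal/mol of the rule the gap is 0.7 kcal/mol. B3LYP-D3(BJ)/def2-SVP puts this step's gas-phase barrier too low: on the same geometries ωB97M-V/def2-TZVP gives 36.4 kcal/mol.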